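As drawn, the step runs `COC(=O)c1ccc(S[C:8]([O:9][CH2:1][CH:7]=[CH2:3])=[S:4])cc1>>COC(=O)c1ccc(S[C:8](=[O:9])[S:4][CH2:3][CH:7]=[CH2:1])cc1`. On the left, C8 carries three neighbours: the doubly bonded sulfur S4, the oxygen O9, and a second sulfur that leads to a benzene ring with a methyl ester group on its opposite side. O9 holds the allyl chain through the methylene carbon C1. The chain runs on through C7 to the terminal alkene carbon C3, and that end can reach S4.

As drawn, from left to right, this step is a concerted [3,3] rearrangement of an O-allylic thiono compound to the S-allylic thiolo compound.

Reading across the arrow, S4-C3 forms and O9-C1 breaks. C8-O9 rises to a double bond and S4-C8 drops to a single bond. C1-C7 gains double-bond character and C7-C3 drops to a single bond.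

The forecaster reasoned that a carbon-oxygen double bond was worth more than a carbon-sulfur double bond, so the exchange should run downhill. It reasoned that the allyl group kept its substitution pattern, so no alkene gain or loss should enter. On the climb, the forecaster expected the soft sulfur to make the cyclic transition state easier to reach than in an all-oxygen counterpart. It judged that the distant ester group should change little.

In the calculation, the reacting atoms form a ring of six atoms at the saddle point, in the chair shape. To put figures on the climb, what follows is electronic energy at ωB97M-V/def2-TZVP on geometries from B3LYP-D3(BJ)/def2-SVP in the gas phase wherever nothing else is named, with each barrier counted from the reactant at its lowest located minimum. The calculation arrives at a barrier in electronic energy above the reactant at its lowest located minimum at ωB97M-V/def2-TZVP//B3LYP-D3(BJ)/def2-SVP in the gas phase that comes to 29.9 kcal/mol. The blind forecast of 27.0 kcal/mol for the barrier in electronic energy above the reactant at its lowest located minimum at ωB97M-V/def2-TZVP//B3LYP-D3(BJ)/def2-SVP in the gas phase lies 2.9 kcal/mol under the calculated value.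

A second starting point stands beside that one, and with it the same saddle point has a barrier in electronic energy above the minimum at the reactant end of the path at ωB97M-V/def2-TZVP//B3LYP-D3(BJ)/def2-SVP in the gas phase that comes to 19.9 kcal/mol.

Next comes the level of theory. Keeping the structures of the saddle point and of the minima on both sides as B3LYP-D3(BJ)/def2-SVP gave them, the barrier in electronic energy above the reactant at its lowest located minimum in the gas phase is 24.9 kcal/mol at B3LYP-D3(BJ)/def2-SVP, 25.2 kcal/mol at B3LYP/6-31G(d), 31.9 kcal/mol at ωB97X-D/def2-SVP, 30.5 kcal/mol at ωB97X-D/def2-TZVP and 29.9 kcal/mol at ωB97M-V/def2-TZVP. Each of the other levels can be set against the one that made the geometries. To begin with, going from B3LYP-D3(BJ)/def2-SVP to B3LYP/6-31G(d)//B3LYP-D3(BJ)/def2-SVP, in electronic energy in the gas phase, moves the barrier, counted from the reactant at its lowest located minimum, by 0.3 kcal/mol, which counts as about the same. Then, going from B3LYP-D3(BJ)/def2-SVP to ωB97X-D/def2-SVP//B3LYP-D3(BJ)/def2-SVP, in electronic energy in the gas phase, raises the barrier, counted from the reactant at its lowest located minimum, by 7.0 kcal/mol. Finally, going from B3LYP-D3(BJ)/def2-SVP to ωB97X-D/def2-TZVP//B3LYP-D3(BJ)/def2-SVP, in electronic energy in the gas phase, raises the barrier, counted from the reactant at its lowest located minimum, by 5.6 kcal/mol.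

That leaves where the step leads. The path closes on a -20.1 kcal/mol reaction energy in electronic energy between the minima at the two ends of the path at ωB97M-V/def2-TZVP//B3LYP-D3(BJ)/def2-SVP in the gas phase. The geometries' own level has a -18.7 kcal/mol reaction energy in electronic energy between the minima at the two ends of the path at B3LYP-D3(BJ)/def2-SVP in the gas phase. The calculation also has a -13.4 kcal/mol reaction energy in electronic energy between the separate, relaxed molecules of the two sides at ωB97M-V/def2-TZVP//B3LYP-D3(BJ)/def2-SVP in the gas phase. The blind forecast of -12.0 kcal/mol for the reaction energy in electronic energy between the separate, relaxed molecules of the two sides at ωB97M-V/def2-TZVP//B3LYP-D3(BJ)/def2-SVP in the gas phase lies 1.4 kcal/mol over the calculated value and counts as a hit.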